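Before any number, what does the drawing settle? The methoxymethyl member is `[CH:1]#[N+:5][CH2-:8].COC[C:4]1=[CH:9]CCCC1>>COC[C@@:4]12CCCC[C@@H:9]1[CH:1]=[N:5][CH2:8]2`, and the trifluoromethyl member differs only in the ring partner, `FC(F)(F)[C:4]1=[CH:9]CCCC1` in place of `COC[C:4]1=[CH:9]CCCC1`. The varied group stands directly on C4, a carbon of the ring double bond. The other carbon of that double bond, C9, carries hydrogen. Two bonds form, C1-C9 and C8-C4, so the group sits on an atom that gains a bond.

What should that group do to the barrier? The forecaster reasoned that the nitrile ylide was a strongly nucleophilic dipole, with its barrier set mainly by how low the empty orbital of the alkene lay. A trifluoromethyl group should pull electron density out of the double bond and lower that orbital. A methoxymethyl group was expected to be nearly neutral, leaving an alkene that would behave like a simple cyclohexene. The forecaster judged that bonding C8 to the carbon bearing the group would waste part of the polarization, and that this would eat into the gain, but that premise is probably mistaken, since the more nucleophilic end of a nitrile ylide is usually the nitrile carbon, here C1, which bonds to the alkene carbon away from the group. The forecaster concluded that the trifluoromethyl member would have the lower barrier, by a limited margin.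

Unless something else is named, an energy here is an electronic energy at ωB97M-V/def2-TZVP on geometries from B3LYP-D3(BJ)/def2-SVP in the gas phase and a barrier is counted from the separated molecules. The blind forecast that the trifluoromethyl member would have the lower barrier holds: the barrier in electronic energy above the separated molecules at ωB97M-V/def2-TZVP//B3LYP-D3(BJ)/def2-SVP in the gas phase for the methoxymethyl member, 12.5 kcal/mol, is higher than that for the trifluoromethyl member, 8.5 kcal/mol. Read as one difference, the barrier in electronic energy above the separated molecules at ωB97M-V/def2-TZVP//B3LYP-D3(BJ)/def2-SVP in the gas phase of the methoxymethyl member lies 4.0 kcal/mol above that of the trifluoromethyl member. For the size of that gap, the blind forecast of 2.5 kcal/mol for the gap by which the trifluoromethyl member would lie below the other, both barriers taken in electronic energy above the separated molecules at ωB97M-V/def2-TZVP//B3LYP-D3(BJ)/def2-SVP in the gas phase, came out 1.5 kcal/mol too small, which counts as a hit.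

What has to be looked at next is the geometry of each transition state. The group stands on C4. The next bond to ask about is C8-C4. C8-C4 at the transition state of the methoxymethyl member, 2.42 Å, is shorter than that bond at the transition state of the trifluoromethyl member, 2.50 Å. And C1-C9, at the alkene carbon that carries hydrogen? C1-C9 at the transition state of the methoxymethyl member, 2.38 Å, is longer than that bond at the transition state of the trifluoromethyl member, 2.33 Å. Inside one member, C1-C9 at the transition state of the methoxymethyl member, 2.38 Å, is shorter than C8-C4, 2.42 Å. In the other, C1-C9 at the transition state of the trifluoromethyl member, 2.33 Å, is shorter than C8-C4, 2.50 Å.

A length is a distance and nothing else; how much bond has formed is a separate question. Bond orders are Wiberg bond orders in the IAO basis, at B3LYP-D3(BJ)/def2-SVP. The mean share of their change in bond order that the two forming bonds have made at the transition state of the trifluoromethyl member, 26%, and that at the transition state of the methoxymethyl member, 27%, are about the same, and the transition state is early in both members. Inside the methoxymethyl member, C1-C9 and C8-C4 are about equally far along at the transition state of the methoxymethyl member. How evenly do the two bonds change in each member? The synchronicity at the transition state of the methoxymethyl member, 0.98, is larger than that at the transition state of the trifluoromethyl member, 0.90.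

Where does the step end? In the calculation, the reaction energy in electronic energy between the separate, relaxed molecules of the two sides at ωB97M-V/def2-TZVP//B3LYP-D3(BJ)/def2-SVP in the gas phase for the trifluoromethyl member, -75.3 kcal/mol, is lower than that for the methoxymethyl member, -73.9 kcal/mol.

Does the C8-C4 distance at the transition state go along with the barrier in this pair?

In this pair the lower barrier in electronic energy above the separated molecules at ωB97M-V/def2-TZVP//B3LYP-D3(BJ)/def2-SVP in the gas phase goes with the longer C8-C4 distance at the transition state.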